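`CC(C)(C)[N:2]=[N+:6]=[N-:3].C/[CH:8]=[CH:1]\C=O`

Notes to self on this one, starting from the drawing and nothing else. On the azide, N2 is the nitrogen that carries the tert-butyl group, N6 is the central nitrogen with the formal plus charge, and N3 is the other terminal nitrogen with the formal minus charge. On the other partner, C1 and C8 share the double bond; C8 carries a methyl group, and C1 carries the aldehyde group. The whole thing as drawn: `CC(C)(C)[N:2]=[N+:6]=[N-:3].C/[CH:8]=[CH:1]\C=O>>CC(C)(C)[N:2]1[N:6]=[N:3][C@@H:1](C=O)[C@H:8]1C`.

The step drawn here, read from left to right, is a 1,3-dipolar cycloaddition of an azide to an alkene.

Reading the two sides against each other, two bonds form, N2-C8 and N3-C1. That closes a ring of five atoms, N2, N6, N3, C1 and C8, with the tert-butyl group on N2, the aldehyde group on C1 and the methyl group on C8 as its substituents. C8-C1 drops to a single bond, and N2-N6 drops to a single bond too. In the drawn ring, the remaining double bond sits between N6 and N3, and the formal charges are gone.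

Now the numbers, with the conventions noted once. Here the level is B3LYP-D3(BJ)/def2-SVP in the gas phase, energies are told in electronic energy and a barrier is measured from the complex of the two partners, save where something else is named. The bond orders are of Wiberg's kind, in the IAO basis.

Watch the distances N2-C8 and N3-C1 here: at 4% of the stretch of the path in which the bonds change, the electronic energy at B3LYP-D3(BJ)/def2-SVP in the gas phase is 7.4 kcal/mol above the complex of the two partners, with N2-C8 at 2.45 Å (bond order 0.08), N3-C1 at 2.71 Å (0.04).

Where does the transition state lie? The transition state comes at 47% of the stretch of the path in which the bonds change.

How high is it? The climb comes out as a barrier of 17.5 kcal/mol in electronic energy above the complex of the two partners at B3LYP-D3(BJ)/def2-SVP in the gas phase. Beside that stands a barrier of 20.9 kcal/mol in electronic energy above the complex of the two partners at ωB97M-V/def2-TZVP//B3LYP-D3(BJ)/def2-SVP in the gas phase.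

How far have the two forming bonds come at that transition state? At the transition state the two forming bonds stand, on average, at 38% of their change in bond order; under 40% counts as early and over 60% as late, so it is early; the per cent of the stretch measures something else, the place on the way.

The transition state has the shape s-cis: the non-reacting carbonyl group on C1 has its oxygen on the same side of its bond to C1 as the double bond C8-C1. The ring of reacting atoms there has five members. Along the path the bonds change in one stage.

Then back to N2-C8 and N3-C1: at 74% of the stretch of the path in which the bonds change, the electronic energy at B3LYP-D3(BJ)/def2-SVP in the gas phase is 8.2 kcal/mol above the complex of the two partners, with N2-C8 at 1.73 Å (bond order 0.76), N3-C1 at 1.92 Å (0.66). The path goes on beyond the point at 74% of that stretch: the energy there is still 22.0 kcal/mol above the minimum at the product end of the path. The calculation gives a -13.8 kcal/mol reaction energy in electronic energy between the minima at the two ends of the path at B3LYP-D3(BJ)/def2-SVP in the gas phase.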